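In `C[C:4](C)([C:3]#[CH:6])[O:5][S@@:2](=O)C(F)(F)F>>C[C:4](C)=[C:3]=[CH:6][S@:2](=O)(C(F)(F)F)=[O:5]`, you have one bond to make, C6-S2, and one bond to break, C4-O5. The step drawn here, read from left to right, is a [2,3] rearrangement of a propargyl sulfinate to an allenyl sulfone. What is the reactant? Read it from C6: this carbon carries one hydrogen and is joined by a triple bond to C3, and C3 is joined by a single bond to C4. C4 carries two methyl groups and O5, and O5 is joined by a single bond to S2. What sits on S2? Beside O5, it carries a trifluoromethyl group and an oxygen drawn with a double bond, which gives it three neighbours in the reactant. And the product? C3 stands between two double bonds, one to C4 and one to C6. C3-C4 rises to a double bond. C6-C3, a triple bond in the reactant, is a double bond in the product. O5-S2 rises to a double bond. S2 has four neighbours in the product, and C6 is the new one. C4 has lost its oxygen. What do the reacting atoms look like at the saddle point? There, C6, C3, C4, O5 and S2 form a ring of five atoms. As its zero a barrier has the reactant at its lowest located minimum; barriers are told in electronic energy, at B3LYP-D3(BJ)/def2-SVP; the geometries are those optimised in the gas phase, and a solvent model enters by single-point energies on them. In the gas phase this step's barrier is 29.1 kcal/mol; in a conductor-like polarizable continuum model of acetonitrile it is 26.7 kcal/mol: the change of medium shifts the barrier by -2.4 kcal/mol. Among the steps counted for the class, 79 in all, this change of medium moves the barrier by -1.9 kcal/mol in the median; -3.1 kcal/mol to -1.3 kcal/mol covers eight of ten steps; this step, itself counted, lies within that span. When a further step of the class is taken up, take 1.9 kcal/mol off the value in the gas phase, and the result estimates that step's barrier in the conductor-like model of acetonitrile; that estimate has a margin of 1.2 kcal/mol (so far does the span reach from its median); the margin speaks of the shift alone and leaves open whether the continuum model is right; at 1.2 kcal/mol the margin is over half of the median's 1.9 kcal/mol: the rule says which way the barrier shifts rather than how far. With this step's own numbers the rule reads 29.1 kcal/mol less 1.9 kcal/mol, or 27.2 kcal/mol; the calculation in the conductor-like model of acetonitrile gives 26.7 kcal/mol; the two lie 0.5 kcal/mol apart, inside the margin; with nothing taken off the gap would be 2.4 kcal/mol.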